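Nothing is granted here until a number stands behind it. Start at the reactant end, where two separate molecules lie side by side. One is the azide `N#CC[N:4]=[N+:2]=[N-:7]`, a chain of three nitrogen atoms. N4 carries the cyanomethyl group, N2 is the middle atom with the formal positive charge, and N7 is the terminal atom with the formal negative charge. The other is the alkene `CC[C:1](C)=[CH2:8]`. Its carbon C1 bears a methyl and an ethyl group, and C8 is a plain methylene end.

The product `CC[C@@:1]1(C)[N:4](CC#N)[N:2]=[N:7][CH2:8]1` tells what has to happen. N4-C1 forms and N7-C8 forms, so a ring of five atoms closes. C1-C8 drops to a single bond, and N4-N2 drops to a single bond as well. In the product, C1 holds four different neighbours.

What has to be known? How high is the climb? Where along the path does the top lie? How long are the two new bonds at a given place, and what bond order does each have there? Does the path run in one stage or with a stop on the way?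

Two conventions come ahead of any number. On the energies, energies are given in electronic energy at B3LYP-D3(BJ)/def2-SVP in the gas phase, unless something else is named, and a barrier is counted from the complex of the two partners. On the bonds, by bond order is meant the Wiberg bond order in the IAO basis.

Take a place on the climb and look at the two gaps between nitrogen and carbon. In the calculation, 23% into the stretch of the path in which the bonds change, the electronic energy at B3LYP-D3(BJ)/def2-SVP in the gas phase stands at 15.3 kcal/mol above the complex of the two partners; N4-C1 is 2.40 Å long (bond order 0.13), N7-C8 is 2.33 Å long (0.18).

Where, then, is the top? On this path the transition state comes at 41% of the stretch of the path in which the bonds change. A sceptic also wants a verdict that rests on the bonds themselves: judged by how far the bond changes have come, the transition state is early.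

What does each new bond do by its own measure? For the substituted ends, N4-C1 reaches half of its change at 60% of the stretch of the path in which the bonds change. For the terminal nitrogen and the methylene carbon, N7-C8 reaches half of its change at 49% of that stretch. Is there any resting place between the two closures? As computed, the path runs in one stage.

Now look beyond the top, where the ring of the product takes form. The same two distances are the ones to read again, along with the energy that remains. The optimised path shows that 76% into the stretch of the path in which the bonds change, the electronic energy at B3LYP-D3(BJ)/def2-SVP in the gas phase stands at 2.6 kcal/mol above the complex of the two partners; N4-C1 is 1.92 Å long (bond order 0.64), N7-C8 is 1.67 Å long (0.85).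

The height remains, and one method alone is thin support for a height. The path's own top corresponds to a barrier in electronic energy above the complex of the two partners at B3LYP-D3(BJ)/def2-SVP in the gas phase that comes to 17.5 kcal/mol. On the same geometries the second method yields a barrier in electronic energy above the complex of the two partners at ωB97M-V/def2-TZVP//B3LYP-D3(BJ)/def2-SVP in the gas phase that comes to 22.8 kcal/mol.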